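Problem. Take the reaction `O=[C:1]=[N:7]C(O)O.C[CH2:4]C>>C[CH:4](C)[C:1](=O)[NH:7]C(O)O`. How high is the barrier? And of the two bonds to the hydrogen that changes partner, which is further along at the transition state? The convention for the answer comes next. The RGD1 data set reports no path followed from this saddle point at a DFT level; it assigned the saddle point to this reaction with a trained classifier. The saddle point and the energies are the set's: electronic energies at B3LYP-D3/TZVP in the gas phase, each side as the set optimised it, each molecule on its own. Ours, at B3LYP-D3(BJ)/def2-SVP on the set's geometries, are the bond orders (Wiberg, IAO basis) and the IAO charges.

I read the structures. One reactant is `O=[C:1]=[N:7]C(O)O`, with C1 doubly bonded to N7 and to an oxygen. The other reactant is `C[CH2:4]C`, and C4 is its middle carbon, which carries H4. The product is one molecule, `C[CH:4](C)[C:1](=O)[NH:7]C(O)O`. There C4 is bonded to C1, and the former H4 sits on N7.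

I list the changes. C4-C1 forms. N7-H4 forms. C4-H4 breaks. N7-C1 drops to a single bond. That is all I need from the drawings.

What shape does the transition state have? The reacting atoms are C4, C1, N7 and H4, and they form a ring of four atoms. How do the distances in that ring look? The optimised saddle point has 1.91 Å for C4-C1 and 1.39 Å for N7-H4 and 1.32 Å for C4-H4 at the transition state.

Now the hydrogen. It has a bond to C4 in the reactant and a bond to N7 in the product. How far has each of these two bonds come at the saddle point? In shares of the change: C4-H4 stands at 63% of its change in bond order at the transition state, and N7-H4 stands at 34% of its change in bond order. I commit to the comparison: at the transition state, C4-H4 is further along than N7-H4.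

Where does the saddle point stand overall? On average the three forming and breaking bonds stand at 49% of their change in bond order at the transition state, and this is a central transition state.

How high is the climb? The calculation finds a barrier of 66.9 kcal/mol above the separate reactants. What does the product side look like in energy? The step comes with a -20.3 kcal/mol reaction energy. And the way back? It meets a reverse barrier above the product that comes to 87.2 kcal/mol.

Answer: a barrier of 66.9 kcal/mol above the separate reactants at B3LYP-D3/TZVP; C4-H4 further along than N7-H4 at the transition state.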